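In `CO[C:2](OC)=[C:7]=O.C[C:4]#[CH:5]>>CO[C:2]1(OC)[C:7](=O)[CH:5]=[C:4]1C` two methoxy groups sit on C2, the terminal carbon of the ketene, and C7 is the central carbon that carries the oxygen. The second member, `CC(C)[C:2](=[C:7]=O)C(C)C`, has two isopropyl groups on the same atom and meets the same propyne. In propyne, C4 bears the methyl group and C5 bears a hydrogen. As drawn, C2-C4 forms and C7-C5 forms. Each product holds a four-membered ring. The one change therefore sits directly on an atom that gains a bond, and the rest of the reacting framework is identical in the two members.

The forecaster judged that two isopropyl groups would stand in the way at C2, while methoxy groups would be smaller. It reasoned that alkyl groups would make the isopropyl ketene a comfortable starting point, and that oxygen groups would make C7 more electrophilic. The two effects were thought to point the same way. The forecaster concluded that the methoxy member would have the lower barrier, and that both effects would add to the gap.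

Unless something else is named, an energy here is an electronic energy at ωB97M-V/def2-TZVP on geometries from B3LYP-D3(BJ)/def2-SVP in the gas phase, and a barrier is counted from the separated molecules. On the order of the two members, the blind forecast that the methoxy member would have the lower barrier holds: the barrier in electronic energy above the separated molecules at ωB97M-V/def2-TZVP//B3LYP-D3(BJ)/def2-SVP in the gas phase for the isopropyl member, 30.2 kcal/mol, is higher than that for the methoxy member, 13.0 kcal/mol. The blind forecast of 4.0 kcal/mol for the gap by which the methoxy member would lie below the other, both barriers taken in electronic energy above the separated molecules at ωB97M-V/def2-TZVP//B3LYP-D3(BJ)/def2-SVP in the gas phase, came out 13.2 kcal/mol too small. With isopropyl in place of methoxy on C2, the barrier in electronic energy above the separated molecules at ωB97M-V/def2-TZVP//B3LYP-D3(BJ)/def2-SVP in the gas phase of the isopropyl member lies 17.2 kcal/mol above that of the methoxy member.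

The two transition states can now be read bond by bond, and the bond orders are of Wiberg's kind, in the IAO basis, at B3LYP-D3(BJ)/def2-SVP. The varied groups stand on C2. The bond to ask about next is C2-C4. The share of its change in bond order that C2-C4 has made at the transition state of the isopropyl member, 24%, is larger than that at the transition state of the methoxy member, 8%. Across the ring stands the bond at the central ketene carbon, C7-C5. The share of its change in bond order that C7-C5 has made at the transition state of the methoxy member, 35%, is smaller than that at the transition state of the isopropyl member, 68%. Within each member, the two bonds compare directly: at the transition state of the methoxy member, C7-C5 is further along than C2-C4, and C7-C5 is further along than C2-C4 at the transition state of the isopropyl member. Averaging the two forming bonds brings both members onto one scale. The mean share of their change in bond order that the two forming bonds have made at the transition state of the isopropyl member, 46%, is larger than that at the transition state of the methoxy member, 21%. How evenly the bonds change is a separate question, and here the synchronicity at the transition state of the methoxy member, 0.37, is smaller than that at the transition state of the isopropyl member, 0.53. As for the position on the path, the transition state of the methoxy member is early, and the transition state of the isopropyl member is central.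

On the product side, the reaction energy in electronic energy between the separate, relaxed molecules of the two sides at ωB97M-V/def2-TZVP//B3LYP-D3(BJ)/def2-SVP in the gas phase for the isopropyl member, -43.4 kcal/mol, is higher than that for the methoxy member, -60.4 kcal/mol. At the level of the geometries themselves, the barrier in electronic energy above the separated molecules at B3LYP-D3(BJ)/def2-SVP in the gas phase for the methoxy member, 6.7 kcal/mol, is lower than that for the isopropyl member, 21.4 kcal/mol.

Does the progress of C2-C4 at the transition state go along with the barrier in this pair?

In this pair the lower barrier in electronic energy above the separated molecules at ωB97M-V/def2-TZVP//B3LYP-D3(BJ)/def2-SVP in the gas phase goes with the smaller share of its change in bond order that C2-C4 has made at the transition state.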